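`FC(F)(F)/[CH:4]=[CH:5]/[CH2:1][Si:7](F)(F)F>>FC(F)(F)[C@@H:4]([CH:5]=[CH2:1])[Si:7](F)(F)F`

`F[Si:7](F)(F)[CH2:1]/[CH:5]=[CH:4]/c1cccnc1>>F[Si:7](F)(F)[C@@H:4](c1cccnc1)[CH:5]=[CH2:1]`

Each of the two reactions drawn here, read from left to right, is a 1,3-silyl shift of an allylsilane.

What stays the same in both: a three-carbon chain C1, C5, C4, and a trifluorosilyl group whose silicon is Si7. In each reactant, Si7 sits on the methylene carbon C1, C1 is singly bonded to C5, and C5 is doubly bonded to C4. The bond changes are also shared. Si7-C4 forms and Si7-C1 breaks. C1-C5 rises to a double bond, and C5-C4 drops to a single bond. The three fluorines stay on silicon throughout.

The one changed group is the substituent on C4. That puts it directly on a reacting atom, the carbon that takes up the new bond to silicon. In the trifluoromethyl member, the substituent is a carbon bearing three fluorines. In the 3-pyridyl member, it is a six-membered ring with one nitrogen, attached through a ring carbon.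

Each product is a terminal alkene. C1 is now its methylene end, doubly bonded to C5. C4 is a saturated carbon carrying hydrogen, Si7, C5 and the member's own group.

All barriers here come from one level, B3LYP-D3(BJ)/def2-SVP, in the gas phase; a barrier means, for both members, the height above the reactant at its lowest located minimum; which barrier is the lower is said only for gaps over 1.0 kcal/mol; both kinds of energy are computed on one set of geometries, optimised at B3LYP-D3(BJ)/def2-SVP, with the harmonic frequencies from there; zero-point-corrected means that the zero-point energy of the harmonic vibrations is added to the electronic energy.

The trifluoromethyl member comes to a barrier of 46.5 kcal/mol in electronic energy, the 3-pyridyl member to one of 47.6 kcal/mol; the gap is 1.1 kcal/mol, and the lower barrier is the trifluoromethyl member's.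

In the zero-point-corrected energy one finds a barrier of 45.8 kcal/mol for the trifluoromethyl member and of 46.7 kcal/mol for the 3-pyridyl member: the two lie 0.9 kcal/mol apart, too close to call.

The change from electronic energy to the zero-point-corrected energy moves the trifluoromethyl member's barrier by -0.7 kcal/mol and the 3-pyridyl member's by -0.9 kcal/mol; the 3-pyridyl member's barrier less the trifluoromethyl member's makes a gap of +1.1 kcal/mol before the change and of +0.9 kcal/mol after, a move of 0.2 kcal/mol.

For the 245 pairs counted in this class, which 186 reactions make up, a gap moves by 0.1 kcal/mol in the median where a barrier moves by 1.0 kcal/mol (sizes alone), and by 0.2 kcal/mol or less in eight pairs of ten; 158 of the pairs have a gap that is called in electronic energy: in the zero-point-corrected energy the order is kept in 152 of these, turned round in none and too close to call in 6; this pair is among those counted.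

With a further pair of the class in view, what the gap is in electronic energy serves as the estimate in the zero-point-corrected energy, and eight of ten stay within 0.2 kcal/mol of that; a barrier by itself moves by 1.0 kcal/mol in the median, at least twice as far as a gap (0.1 kcal/mol); what is counted is what the change of the kind of energy does to a pair's gap, not the error of the harmonic treatment.

Worked on this pair: a move of 0.2 kcal/mol, within the allowance of 0.2 kcal/mol; the order of the two is called in electronic energy and too close to call in the zero-point-corrected energy.

How often such an estimate holds was counted on some computed cases of the class; for further cases it may hold less often.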